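The forecaster had the drawing and the list of changing bonds, and it had no number from the calculation. The drawing is this: `C/C(CC#N)=[C:7]1/[CH2:5][C:4](=O)[O:3]1>>CC(CC#N)=[C:7]=[CH2:5].O=[C:4]=[O:3]`.

The step drawn here, read from left to right, is a loss of carbon dioxide from a 4-alkylidene beta-lactone to an allene.

The reactant holds a four-membered lactone ring with an exocyclic double bond on one of its carbons. That double bond carries a methyl group and a cyanomethyl group at its far end. Two ring bonds break, C5-C4 and O3-C7. C5-C7 rises to a double bond, which makes C7 the central carbon of the allene. C4-O3 also rises to a double bond, and that pair of atoms leaves as carbon dioxide.

What should such a step cost, and what should its transition state look like? The forecaster reasoned that the strong push toward carbon dioxide would keep the barrier in check. It expected C5-C4 to be the slower of the two bonds to go. The forecaster reasoned that its cleavage would put poorly stabilised carbanion-like character on C5. The forecaster pictured O3-C7 as the more stretched of the two bonds at the transition state, and it guessed a distance for each on that picture. The forecaster concluded that the transition state would be central, around the midpoint of the path.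

Now the energies. The level is ωB97M-V/def2-TZVP//B3LYP-D3(BJ)/def2-SVP in the gas phase and the energies are given in electronic energy, unless something else is named; a barrier is counted from the reactant at its lowest located minimum.

The end points of the step come up for inspection here: the calculation has a reaction energy in electronic energy between the separate, relaxed molecules of the two sides at ωB97M-V/def2-TZVP//B3LYP-D3(BJ)/def2-SVP in the gas phase that comes to 1.8 kcal/mol. Over the path between them it finds a barrier of 52.9 kcal/mol in electronic energy above the reactant at its lowest located minimum at ωB97M-V/def2-TZVP//B3LYP-D3(BJ)/def2-SVP in the gas phase. The blind forecast of 35.0 kcal/mol for the barrier in electronic energy above the reactant at its lowest located minimum at ωB97M-V/def2-TZVP//B3LYP-D3(BJ)/def2-SVP in the gas phase was 17.9 kcal/mol too low.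

How far apart do the ring atoms stand at the top of that climb? C5-C4 is the place to begin. The optimised structures set C5-C4 at 1.53 Å at the reactant end of the path beside C5-C4 at 1.80 Å at the transition state. The forecast of 1.90 Å for C5-C4 was 0.10 Å too long, which counts as a hit.

Then O3-C7, the other bond of the ring that breaks. Here the pair is O3-C7 at 1.41 Å at the reactant end of the path and O3-C7 at 2.15 Å at the transition state. The forecast of 2.10 Å for O3-C7 was 0.05 Å too short, which counts as a hit.

What remains is the electronic state of these bonds at the transition state. By bond order is meant the Wiberg bond order in the IAO basis, by charge the IAO charge, at B3LYP-D3(BJ)/def2-SVP. The two breaking bonds appear as C5-C4 with a bond order of 0.53 at the transition state and O3-C7 with a bond order of 0.20. The allene side and the carbon dioxide side of the same structure show C5-C7 with a bond order of 1.32 and C4-O3 with a bond order of 1.48.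

The ring oxygen adds a further view of the same structure, with O3 with a charge of -0.34 e at the reactant end of the path and O3 with a charge of -0.51 e at the transition state. The carbonyl carbon shows C4 with a charge of 0.53 e at the reactant end of the path and C4 with a charge of 0.60 e at the transition state.

How far along the path does all this stand? The path has a single stage. C5-C4 has covered 44% of the way to its product bond order at the transition state, while O3-C7 has covered 80% of the way to its product bond order. On average the two breaking bonds stand at 62% of their change in bond order, and the structure has a synchronicity of 0.71 at the transition state. The blind forecast that the transition state would be central does not hold: the transition state is late.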